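The ketone `[O:8]=[C:5](C(F)F)C1CCC1` has its carbonyl carbon C5 flanked by a difluoromethyl group and a cyclobutyl ring, with O8 double-bonded to C5. The alcohol is methanol, `[CH3:9][OH:3]`: C9 carries H9 and is joined to O3, and O3 carries H3. The reaction as drawn is `[CH3:9][OH:3].FC(F)[C:5](C1CCC1)=[O:8]>>[CH2:9]=[O:3].FC(F)[C@H:5](C1CCC1)[OH:8]`. The step drawn here, read from left to right, is an uncatalysed transfer of two hydrogens from an alcohol to a carbonyl group. H9 leaves C9 for C5 and H3 leaves O3 for O8, so H9-C5 and H3-O8 form while H9-C9 and O3-H3 break. C9-O3 rises to a double bond and C5-O8 drops to a single bond.

From these structures the forecaster pictured the two partners lined up in a cyclic arrangement. It reasoned that both hydrogens would travel through a single transition state. Nothing suggested an intermediate to the forecaster, so the path should run in one stage. The forecaster argued that the difluoromethyl group should make C5 more electrophilic and O8 less basic. It concluded that H9-C9 would change before O3-H3. The forecaster judged methanol a poor hydride donor. That should keep the overall change roughly thermoneutral to slightly uphill and should place the transition state near the middle of the path. The forecaster thought a cyclic transfer of this kind would demand distortion of both partners. The difluoromethyl group should trim the resulting barrier somewhat, and the cyclobutyl group should raise it slightly.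

Now to the calculation. For the energies that come, barriers are counted from the complex of the two partners; unless something else is named they are given in electronic energy, in the gas phase, at B3LYP-D3(BJ)/def2-SVP. Bond orders are Wiberg bond orders in the IAO basis.

Where does the transition state lie? The transition state lies at 47% of the stretch of the path in which the bonds change. Watch H9 between C9 and C5, and H3 between O3 and O8, where at 47% of the stretch of the path in which the bonds change the electronic energy at B3LYP-D3(BJ)/def2-SVP in the gas phase is 29.6 kcal/mol above the complex of the two partners, with H9-C5 at 1.34 Å (bond order 0.45), H3-O8 at 1.18 Å (0.44), H9-C9 at 1.34 Å (0.47), O3-H3 at 1.20 Å (0.43). The calculation gives a barrier of 34.9 kcal/mol in electronic energy above the complex of the two partners at ωB97M-V/def2-TZVP//B3LYP-D3(BJ)/def2-SVP in the gas phase. The path itself has a barrier of 29.6 kcal/mol in electronic energy above the complex of the two partners at B3LYP-D3(BJ)/def2-SVP in the gas phase. The blind forecast of 32.0 kcal/mol for the barrier in electronic energy above the complex of the two partners at B3LYP-D3(BJ)/def2-SVP in the gas phase was 2.4 kcal/mol too high. For the place of the saddle point, the blind forecast that the transition state would be central holds: judged by how far the bond changes have come at the transition state, 51% on average (under 40% early, over 60% late), the transition state is central; the per cent of the stretch says where it lies on the way, which is another measure.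

Do the bonds change together or one after the other? H9-C5, H3-O8, H9-C9 and O3-H3 are about equally far along at the transition state. Bond by bond, H9-C9 reaches half of its change at 47% of the stretch of the path in which the bonds change, and O3-H3 reaches half of its change at 47% of that stretch. On the receiving side, H9-C5 reaches half of its change at 48% of that stretch, and H3-O8 reaches half of its change at 47% of that stretch. On the sequence, the blind forecast that H9-C9 would change before O3-H3 along the path stays open: the calculation does not settle it.

Next, the atoms to watch are H9 and H3, and here at 74% of the stretch of the path in which the bonds change the electronic energy at B3LYP-D3(BJ)/def2-SVP in the gas phase is 18.3 kcal/mol above the complex of the two partners, with H9-C5 at 1.12 Å (bond order 0.80), H3-O8 at 0.99 Å (0.74), H9-C9 at 1.67 Å (0.12), O3-H3 at 1.56 Å (0.13). The point at 74% of that stretch is not the path's end: its energy stands 13.6 kcal/mol above the minimum at the product end of the path. The step has a 4.7 kcal/mol reaction energy in electronic energy between the minima at the two ends of the path at B3LYP-D3(BJ)/def2-SVP in the gas phase. The blind forecast that the path would run in one stage holds: the path runs in one stage.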